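Start with the board: `CC[C:6](=[O:9])/[CH:1]=[C:7](/C)[O:4][CH:8]=O>>CC/[C:6]([O:9][CH:8]=O)=[CH:1]/[C:7](C)=[O:4]`. What do you notice at first sight? The forecaster reasoned that the two ends should differ only in an ethyl group against a methyl group on the ketone carbons. It reasoned that the step should then be essentially thermoneutral, so the transition state should sit central along the path and be nearly symmetric.

The step drawn here, read from left to right, is a 1,5-shift of an acyl group between the two oxygens of an enol ester of a 1,3-dicarbonyl compound.

Now read the bonds off the drawing. On the left, C8 is bonded to O4, and O9 is the carbonyl oxygen on C6. On the right, C8 is bonded to O9, and O4 is the carbonyl oxygen on C7. O9-C8 forms and O4-C8 breaks. C6-C1 rises to a double bond and C7-O4 rises to a double bond, while O9-C6 drops to a single bond and C1-C7 drops to a single bond.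

What would all that mean at the transition state? The forecaster pictured C8 bridged by both oxygens at stretched distances. The two partial carbon-oxygen bonds should be close in length, with O9-C8 expected a touch longer than O4-C8.

And the height of the barrier? The forecaster judged the cyclic arrangement of O4, C7, C1, C6, O9 and C8 to be favourable. It reasoned that the negative charge on the departing oxygen should spread through the enone. Against that, the forecaster argued that the formyl carbon would have to leave conjugation with both oxygens and lose its planarity. The forecaster concluded that the help and the cost together should set the barrier.

Now leave the forecast and turn to the calculation. Unless something else is named, an energy here is an electronic energy at ωB97X-D/def2-TZVP on geometries from B3LYP-D3(BJ)/def2-SVP in the gas phase, and a barrier is counted from the minimum at the reactant end of the path. Begin at the two ends of the step, where you meet a reaction energy in electronic energy between the minima at the two ends of the path at ωB97X-D/def2-TZVP//B3LYP-D3(BJ)/def2-SVP in the gas phase that comes to 0.4 kcal/mol. How high is the pass between them? The calculation gives a barrier in electronic energy above the minimum at the reactant end of the path at ωB97X-D/def2-TZVP//B3LYP-D3(BJ)/def2-SVP in the gas phase that comes to 12.9 kcal/mol. The blind forecast of 27.0 kcal/mol for the barrier in electronic energy above the minimum at the reactant end of the path at ωB97X-D/def2-TZVP//B3LYP-D3(BJ)/def2-SVP in the gas phase came out 14.1 kcal/mol too high.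

Next, the geometry at the saddle point. Take the bond that breaks: the path carries it from an O4-C8 distance of 1.37 Å at the reactant end of the path to an O4-C8 distance of 1.68 Å at the transition state. The forecast of 1.90 Å for O4-C8 came out 0.22 Å too long. What about the bond that forms? The optimised structure has an O9-C8 distance of 1.68 Å, and the path ends with an O9-C8 distance of 1.37 Å at the product end of the path. The blind forecast of 1.94 Å for O9-C8 at the transition state came out 0.26 Å too long. Side by side, O9-C8 at the transition state, 1.68 Å, and O4-C8, 1.68 Å, are about the same.

Now the bond orders: bond orders are Wiberg bond orders in the IAO basis and charges are IAO charges, at B3LYP-D3(BJ)/def2-SVP. The two bonds at C8 show an O9-C8 bond order of 0.53 at the transition state and an O4-C8 bond order of 0.54. Along the carbon chain you read a C6-C1 bond order of 1.36 and a C1-C7 bond order of 1.36. The two carbon-oxygen bonds of the chain show a C7-O4 bond order of 1.38 and an O9-C6 bond order of 1.38. What of the two oxygens? You start with O9 with a charge of -0.43 e at the reactant end of the path and O4 with a charge of -0.32 e. You arrive at O9 with a charge of -0.37 e at the transition state and O4 with a charge of -0.37 e.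

How far have the bonds at C8 come? O9-C8 has covered 52% of the way to its product bond order, and O4-C8 has covered 48% of the way to its product bond order. The two forming and breaking bonds have made 50% of their change in bond order on average, with a synchronicity of 0.97 at the transition state. O9-C8 and O4-C8 are about equally far along at the transition state. Along the path the bonds change in one stage. Where on the path does that put the saddle point? The blind forecast that the transition state would be central holds: this is a central transition state.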